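Start with what the drawing of `CC[C@:9](C)([CH2:2][CH:6]=[CH2:7])[CH:3]=[CH2:8]` shows. C9 is a carbon with four carbon neighbours: a methyl group, an ethyl group, the methylene C2 and the vinyl carbon C3. C2 leads on to the double bond between C6 and C7, and C3 is doubly bonded to the terminal methylene C8. The two alkene ends, C7 and C8, each carry two hydrogens and nothing else. In the product `CC/[C:9](C)=[CH:3]/[CH2:8][CH2:7][CH:6]=[CH2:2]` the link C2-C9 is lost and the new bond C7-C8 forms. C9-C3 rises to a double bond and so does C6-C2. C3-C8 drops to a single bond, and C7-C6 does likewise. C9 ends up as an alkene carbon that still bears its methyl and ethyl groups. The six reacting atoms form a ring of six at the transition state, in a chair shape.

From the structures alone, the forecaster reasoned that a cyclic array of six carbons should shift all its bonds in one smooth pass, with no reason to pause on the way. It thought that cutting the bond at the fully substituted carbon would be easier than joining two terminal methylene carbons, so the breaking bond was expected to change before the forming one. The forecaster judged that the transition state would be central. For the height of the climb, the forecaster argued that releasing the load at C9 and gaining a more substituted alkene should take something off the figure of the unsubstituted parent diene.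

Now to the path itself, and two conventions are needed. For every energy that comes, energies are given in electronic energy at B3LYP-D3(BJ)/def2-SVP in the gas phase, unless something else is named, and a barrier is counted from the minimum at the reactant end of the path. For the bonds, bond orders are Wiberg bond orders in the IAO basis.

The place to look is the top of the profile, where both ends of the six-atom ring are held by partial bonds: at 51% of the stretch of the path in which the bonds change the electronic energy at B3LYP-D3(BJ)/def2-SVP in the gas phase is 30.1 kcal/mol above the minimum at the reactant end of the path, with C7-C8 at 2.14 Å (bond order 0.43), C2-C9 at 2.12 Å (0.44). Regarding its location, the blind forecast that the transition state would be central holds: judged by how far the bond changes have come, the transition state is central.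

How high is that top? Along this path the calculation finds a 30.1 kcal/mol barrier in electronic energy above the minimum at the reactant end of the path at B3LYP-D3(BJ)/def2-SVP in the gas phase. On the same geometries, the second method returns a 37.0 kcal/mol barrier in electronic energy above the minimum at the reactant end of the path at ωB97M-V/def2-TZVP//B3LYP-D3(BJ)/def2-SVP in the gas phase. The blind forecast of 29.0 kcal/mol for the barrier in electronic energy above the minimum at the reactant end of the path at B3LYP-D3(BJ)/def2-SVP in the gas phase lies 1.1 kcal/mol under the calculated value and counts as a hit.

What about the sequence of the two sigma bonds? For the one at the substituted carbon, C2-C9 is half changed at 48% of the stretch of the path in which the bonds change. For the one between the two methylene ends, C7-C8 is half changed at 54% of that stretch. As to the sequence, the blind forecast that C2-C9 would change before C7-C8 along the path has the numbers leaning in its favour: they put C2-C9 ahead, though not by enough on every measure for a firm call.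

Next, look at the product side, at the new link between the former alkene ends and at the gap where C9 used to hold C2: at 98% of the stretch of the path in which the bonds change the electronic energy at B3LYP-D3(BJ)/def2-SVP in the gas phase is 9.6 kcal/mol above the minimum at the reactant end of the path, with C7-C8 at 1.61 Å (bond order 0.93), C2-C9 at 2.55 Å (0.06).

What remains is the shape of the whole profile between the two ends. On that count, the blind forecast that the path would run in one stage holds: the path has a single stage.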